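Student: Here is the step: `C[CH2:5][C:1](=O)/[C:9](N)=[CH:4]/N>>C[CH2:5][CH:4](N)[C:9](N)=[C:1]=O`. Of the reactant end of the path, the transition state and the product end, where is the methylene carbon of the ethyl group most negative?

Tutor: As drawn, the reactant `C[CH2:5][C:1](=O)/[C:9](N)=[CH:4]/N` is an ethyl ketone whose carbonyl carbon is joined to a carbon-carbon double bond with an amino group on each of its carbons. The product `C[CH2:5][CH:4](N)[C:9](N)=[C:1]=O` is a ketene. C5-C4 forms and C5-C1 breaks, and the reacting atoms close a ring of four at the transition state.

Reactant end of the path, transition state, product end: in that order, the labelled atoms' IAO charges, at B3LYP-D3(BJ)/def2-SVP, in e: C5 -0.27, -0.38, -0.25; C1 0.33, 0.33, 0.34; C9 -0.02, -0.13, -0.09; C4 -0.03, 0.09, 0.02.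

C5 is the methylene carbon of the ethyl group, bonded to the carbonyl carbon in the reactant, and of the three places it is at the transition state that C5 is most negative: by 0.11 e against the reactant end of the path, by 0.13 e against the product end. C9 is the alkene carbon next to the carbonyl group and bears an amino group; among the labelled atoms C9 and C5 have become more negative on the way to the transition state, by 0.11 e and 0.11 e, more than any other. C4 is the outer alkene carbon, with one hydrogen and the other amino group on it, and among the labelled atoms C4 has become more positive by 0.12 e on the way to the transition state, more than any other.

Again reactant end, transition state, product end of the path: the Wiberg orders (IAO basis, at B3LYP-D3(BJ)/def2-SVP) of the bonds that change: C5-C4 0.00, 0.37, 0.99; C5-C1 0.97, 0.38, 0.00; C1-C9 1.09, 1.47, 1.67; C9-C4 1.58, 1.08, 0.96.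

The ethyl group is passed from the carbonyl carbon to the outer alkene carbon through the bonds C5-C1 and C5-C4, and at the transition state C5-C1, which breaks, has gone through 61% of its change in bond order, the most among the bonds that form or break, and C5-C4, which forms, through 37%, the least.

Added up over the changing bonds that end at one atom, the Wiberg orders at the reactant end of the path, at the transition state and at the product end come to: C5 (C5-C4 and C5-C1): 0.97, 0.75, 0.99, lowest at the transition state; C9 (C1-C9 and C9-C4): 2.67, 2.55, 2.63, at the transition state neither lowest nor highest by as much as 0.10; C4 (C5-C4 and C9-C4): 1.58, 1.45, 1.95, lowest at the transition state.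

Lowest at the transition state, by 0.10 or more against both ends, in 95, neither lowest nor highest by that much in 5, highest in 0: that is how the sum of the orders of an atom's changing bonds stands in every 100 labelled atoms, in the steps computed for this set as this one was, that have two or more such bonds and are more negative at the transition state than at either end of the path; C5 is among the 95 with the lowest sum at the transition state.

For this migration of the ethyl group the calculation gives a barrier in electronic energy above the minimum at the reactant end of the path at ωB97M-V/def2-TZVP//B3LYP-D3(BJ)/def2-SVP in the gas phase that comes to 79.2 kcal/mol.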